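The bonds to be made and broken are named here by the atom labels of the reaction as drawn: `c1ccc([N-:7][N+:2]#[CH:8])cc1.O=[N+]([O-])[CH:1]=[CH2:9]>>O=[N+]([O-])[C@@H:1]1[CH:8]=[N:2][N:7](c2ccccc2)[CH2:9]1`. As drawn, from left to right, this step is a 1,3-dipolar cycloaddition of a nitrile imine to an alkene.

Two bonds form, C8-C1 and N7-C9, and each joins an atom of one molecule to an atom of the other. No pair of atoms bonded on the left is parted on the right. C1-C9, the double bond of the alkene `[CH2:9]=[CH:1][N+](=O)[O-]`, drops to a single bond. C8-N2, drawn as a triple bond in the nitrile imine `[CH:8]#[N+:2][N-:7]c1ccccc1`, stands as a double bond in the product. In the nitrile imine, N7 bears a phenyl group and the formal negative charge, N2 bears the formal positive charge and links N7 to C8, and C8 carries one hydrogen. In the alkene, C1 bears the nitro group and one hydrogen, and C9 is a methylene end. The product `O=[N+]([O-])[C@@H:1]1[CH:8]=[N:2][N:7](c2ccccc2)[CH2:9]1` contains a ring of five atoms, in the order C1, C8, N2, N7, C9. The formal charges of N2 and N7 are absent from it. N7 is bonded to N2, C9 and the phenyl group. C1, bonded to C8, C9, the nitro group and one hydrogen, is a stereocentre drawn in one configuration.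

The comparison is of electronic energies in the gas phase; a reaction energy is the difference between the separate, relaxed molecules of the two sides; only the level of the energy changes: the geometries are those of B3LYP-D3(BJ)/def2-SVP. For this step the calculation gives a reaction energy of -65.0 kcal/mol at B3LYP-D3(BJ)/def2-SVP and of -68.4 kcal/mol at ωB97M-V/def2-TZVP, a shift of -3.4 kcal/mol. Among the 323 steps counted for this class, the shift has a median of -5.1 kcal/mol, eight of ten from -6.4 kcal/mol to -2.9 kcal/mol; this step, one of those counted, lies inside that span. On a further step of the class, take 5.1 kcal/mol off the value at B3LYP-D3(BJ)/def2-SVP, and the result estimates its reaction energy at ωB97M-V/def2-TZVP, allowing 2.2 kcal/mol, as far as that span reaches from the median; what the margin covers is the shift's spread among the counted steps, not the error of either level. On this step: -65.0 kcal/mol less 5.1 kcal/mol gives -70.1 kcal/mol; at ωB97M-V/def2-TZVP the calculation gives -68.4 kcal/mol; 1.7 kcal/mol apart, inside the margin.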